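A: What did the forecaster have to go on? Only the drawn reaction, `O=[N+]([O-])c1cccc([CH2:6]/[CH:5]=[CH:7]\[CH:4]=[CH2:9])c1>>O=[N+]([O-])c1cccc(/[CH:6]=[CH:5]\[CH:7]=[CH:4]/[CH3:9])c1`, together with the bonds that change, the method and the medium. No energy and no geometry from the calculation was in view.

B: Then read me the structures.

A: C6 is a methylene carbon attached to the nitrophenyl ring. From it runs the chain C5, C7, C4, C9, with double bonds drawn at C5-C7 and at C4-C9. H6 sits on C6. On the right-hand side the former H6 sits on C9, which has become a methyl carbon, and the double bonds are drawn at C6-C5 and at C7-C4.

B: So H6-C6 breaks and H6-C9 forms, and the double bonds move along the chain by one position. What did the forecaster make of the height of the climb?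

A: The forecaster reasoned that a hydrogen shift along a plain pentadiene sets the reference height. It expected the ring next to C6 to extend the delocalisation at the saddle point, and it expected this to trim the reference value somewhat.

B: And the look of the saddle point?

A: The forecaster reasoned that the product should lie below the reactant, since the new double bond at C6 would be conjugated with the ring. From that it expected a transition state before the midpoint. The breaking bond to H6 should then be stretched but still the shorter of the two, and the forming bond should be the longer one.

B: Fine. Geometry first. Where does H6 start?

A: The optimised path has H6-C6 measuring 1.10 Å at the reactant end of the path. The saddle point then shows H6-C6 measuring 1.45 Å at the transition state. On this breaking bond, the forecast of 1.43 Å for H6-C6 came out 0.02 Å too short, which counts as a hit.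

B: And the other side of the hydrogen?

A: There the calculation finds H6-C9 measuring 1.44 Å. The forecast of 1.50 Å for H6-C9 came out 0.06 Å too long, which counts as a hit.

B: Lengths are one gauge. How far have the two bonds come in bond order?

A: A word on definitions: the bond orders are of Wiberg's kind, in the IAO basis and the charges are IAO charges, at B3LYP-D3(BJ)/def2-SVP. By that gauge H6-C6 has made 52% of its change in bond order at the transition state, and H6-C9 has made 48% of its change in bond order. The chain carries a bond order of 1.30 for C6-C5 and a bond order of 1.52 for C5-C7.

B: That brings us to the position of the saddle point on the path.

A: Here the blind forecast that the transition state would be early does not hold: this is a central transition state.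

B: Now the energy. From where is it counted?

A: The convention is this: barriers are counted from the reactant at its lowest located minimum; unless something else is named they are given in electronic energy, in the gas phase, at ωB97M-V/def2-TZVP//B3LYP-D3(BJ)/def2-SVP. The two sides of the reaction are separated by a -2.3 kcal/mol reaction energy in electronic energy between the separate, relaxed molecules of the two sides at ωB97M-V/def2-TZVP//B3LYP-D3(BJ)/def2-SVP in the gas phase.

B: And the climb itself?

A: The computed path passes over a barrier of 37.9 kcal/mol in electronic energy above the reactant at its lowest located minimum at ωB97M-V/def2-TZVP//B3LYP-D3(BJ)/def2-SVP in the gas phase. As to that height, the blind forecast of 34.0 kcal/mol for the barrier in electronic energy above the reactant at its lowest located minimum at ωB97M-V/def2-TZVP//B3LYP-D3(BJ)/def2-SVP in the gas phase came out 3.9 kcal/mol too low.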